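`C/[N+:2]([O-:7])=[CH:3]/c1cccs1.OC[C:4]#[CH:1]`

Bonds to make: C3-C4 and O7-C1. As drawn, no bond breaks outright. The whole step, with labels on the reacting atoms: `C/[N+:2]([O-:7])=[CH:3]/c1cccs1.OC[C:4]#[CH:1]>>C[N:2]1[O:7][CH:1]=[C:4](CO)[C@@H:3]1c1cccs1`. As drawn, from left to right, this step is a 1,3-dipolar cycloaddition of a nitrone to an alkyne.

On the left stands `C/[N+:2]([O-:7])=[CH:3]/c1cccs1`. N2 carries a methyl group and a formal plus charge. O7 is bonded to N2 alone and carries the formal minus charge. C3 is double-bonded to N2 and holds one hydrogen and a thiophene ring. So the chain to keep in mind is C3, N2, O7, with a reactive end at C3 and another at O7.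

The other molecule is `OC[C:4]#[CH:1]`. C1 is the terminal carbon with its hydrogen, C4 is the inner carbon with the hydroxymethyl group, and C4-C1 is a triple bond.

The right side is `C[N:2]1[O:7][CH:1]=[C:4](CO)[C@@H:3]1c1cccs1`. The drawing fixes which end goes where: C3 is bonded to C4, the carbon with the hydroxymethyl group, and O7 is bonded to the terminal C1. The new ring holds five atoms: N2, O7, C1, C4 and C3. C3-N2 drops to a single bond. C4-C1 is drawn double in the ring. N2-O7 is drawn single on both sides, and the formal charges on N2 and O7 are gone. The methyl group, the thiophene ring and the hydroxymethyl group all stay outside the new ring.

Two conventions to keep straight in these notes. Unless something else is named, an energy here is an electronic energy at B3LYP-D3(BJ)/def2-SVP in the gas phase and a barrier is counted from the complex of the two partners. By bond order is meant the Wiberg bond order in the IAO basis, by charge the IAO charge.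

Now along the path. The path runs in one stage. Look at C3 and C4, and at O7 and C1: at 25% of the stretch of the path in which the bonds change, the electronic energy at B3LYP-D3(BJ)/def2-SVP in the gas phase is 15.3 kcal/mol above the complex of the two partners, with C3-C4 at 2.42 Å (bond order 0.15), O7-C1 at 2.19 Å (0.19).

Where does the transition state lie on this stretch? 42% of the stretch of the path in which the bonds change lies before the transition state.

How high is it? The climb comes out as an 18.5 kcal/mol barrier at B3LYP-D3(BJ)/def2-SVP in the gas phase, in electronic energy, above the complex of the two partners, beside a 20.9 kcal/mol barrier at ωB97M-V/def2-TZVP//B3LYP-D3(BJ)/def2-SVP in the gas phase, in electronic energy, above the complex of the two partners.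

How far have the two forming bonds come there? The two forming bonds have made 34% of their change in bond order at the transition state, on average: by that measure (under 40% early, over 60% late) it is early; where it lies on the way, in per cent of the stretch, is another measure.

Now C3-C4 and O7-C1 once more: at 51% of the stretch of the path in which the bonds change, the electronic energy at B3LYP-D3(BJ)/def2-SVP in the gas phase is 17.4 kcal/mol above the complex of the two partners, with C3-C4 at 2.11 Å (bond order 0.45), O7-C1 at 1.91 Å (0.51).

The path goes on beyond the point at 51% of that stretch: the energy there is still 53.2 kcal/mol above the minimum at the product end of the path. The calculation gives a reaction energy of -35.8 kcal/mol at B3LYP-D3(BJ)/def2-SVP in the gas phase, in electronic energy, between the minima at the two ends of the path.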